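`C/C(OC(C)C)=[C:3]1/[CH2:9][C:6](=O)[O:7]1`

Take the two bonds C9-C6 and O7-C3 in this step, `C/C(OC(C)C)=[C:3]1/[CH2:9][C:6](=O)[O:7]1>>CC(OC(C)C)=[C:3]=[CH2:9].O=[C:6]=[O:7]`: both break. The reactant, `C/C(OC(C)C)=[C:3]1/[CH2:9][C:6](=O)[O:7]1`, carries a ring of four atoms, and you can read the rest straight off the drawing. Where do the ring atoms end up? C6 and O7 end up in carbon dioxide, `O=[C:6]=[O:7]`, while C3 and C9 end up in the allene, `[CH2:9]=[C:3]=C(C)OC(C)C`. C9-C3 gains double-bond character, and C6-O7 rises to a double bond. As drawn, from left to right, this step is a loss of carbon dioxide from a 4-alkylidene beta-lactone to an allene.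

Two questions are open now. How high is the barrier to this change? And when somebody quotes you that barrier, what exactly does the number stand for? Let us fix the terms before we count: energies are given in electronic energy at ωB97M-V/def2-TZVP//B3LYP-D3(BJ)/def2-SVP in the gas phase, unless something else is named, and a barrier is counted from the reactant at its lowest located minimum.

How high, then? The saddle point of this step comes with a barrier of 50.2 kcal/mol in electronic energy above the reactant at its lowest located minimum at ωB97M-V/def2-TZVP//B3LYP-D3(BJ)/def2-SVP in the gas phase.

Where does that count start? You have one molecule on the left, with no second partner to bring in. Beside that number stands a barrier of 50.2 kcal/mol in electronic energy above the minimum at the reactant end of the path at ωB97M-V/def2-TZVP//B3LYP-D3(BJ)/def2-SVP in the gas phase.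

Now hold the structures as they are and swap the method. What do you get? Keeping the structures of the saddle point and of the minima on both sides as B3LYP-D3(BJ)/def2-SVP gave them, the barrier in electronic energy above the reactant at its lowest located minimum in the gas phase is 46.2 kcal/mol at B3LYP-D3(BJ)/def2-SVP, 45.7 kcal/mol at B3LYP/6-31G(d), 51.0 kcal/mol at M06-2X/6-311+G(d,p), 54.2 kcal/mol at M06-2X/6-31G(d) and 50.2 kcal/mol at ωB97M-V/def2-TZVP.

Go through the shifts one by one, each against the level that made the geometries. Set against B3LYP-D3(BJ)/def2-SVP, B3LYP/6-31G(d)//B3LYP-D3(BJ)/def2-SVP moves the barrier, counted from the reactant at its lowest located minimum, by 0.5 kcal/mol, which counts as about the same, both in electronic energy in the gas phase. Next, set against B3LYP-D3(BJ)/def2-SVP, M06-2X/6-311+G(d,p)//B3LYP-D3(BJ)/def2-SVP raises the barrier, counted from the reactant at its lowest located minimum, by 4.8 kcal/mol, both in electronic energy in the gas phase. Then, set against B3LYP-D3(BJ)/def2-SVP, M06-2X/6-31G(d)//B3LYP-D3(BJ)/def2-SVP raises the barrier, counted from the reactant at its lowest located minimum, by 8.0 kcal/mol, both in electronic energy in the gas phase.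

Where does the step lead? This step has a reaction energy in electronic energy between the minima at the two ends of the path at ωB97M-V/def2-TZVP//B3LYP-D3(BJ)/def2-SVP in the gas phase that comes to -3.2 kcal/mol. Its path also shows a reaction energy in electronic energy between the minima at the two ends of the path at B3LYP-D3(BJ)/def2-SVP in the gas phase that comes to -4.9 kcal/mol.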